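`N#C[C:2]#[N+:8][O-:6].O=[N+]([O-])/[CH:4]=[CH:5]/C1CC1`

Two bonds have to be made, C2-C5 and O6-C4, and nothing else in the drawing is allowed to pass unexamined. The partners are `N#C[C:2]#[N+:8][O-:6]` and `O=[N+]([O-])/[CH:4]=[CH:5]/C1CC1`. In the one, C2 carries a cyano group and is drawn with a triple bond to N8, which bears a formal positive charge and holds O6, formally negative. In the other, C4 carries the nitro group, C5 carries the cyclopropyl ring, and the two are joined by a double bond. The product is `N#C[C:2]1=[N:8][O:6][C@H:4]([N+](=O)[O-])[C@H:5]1C1CC1`. Reading round its new ring gives C2, N8, O6, C4 and C5, five atoms, so each end of the three-atom unit has found one end of the alkene. As drawn, C2-N8 drops to a double bond and C5-C4 drops to a single bond. No bond of the drawing breaks outright.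

What has to be known beyond that? Where on the path does the energy reach its top, and how high is that top? How long are the two new contacts there? Do C2-C5 and O6-C4 change together, or one after the other? The drawing is silent on all of these.

Two conventions must be fixed so that the numbers mean something. For the energies, the level is B3LYP-D3(BJ)/def2-SVP in the gas phase and the energies are given in electronic energy, unless something else is named; a barrier is counted from the complex of the two partners. For the state of a bond, by bond order is meant the Wiberg bond order in the IAO basis.

Start at the reactant end of the stretch and look at the two gaps, carbon to carbon and oxygen to carbon. The calculation finds that 4% into the stretch of the path in which the bonds change, the electronic energy at B3LYP-D3(BJ)/def2-SVP in the gas phase stands at 13.3 kcal/mol above the complex of the two partners; C2-C5 is 2.48 Å long (bond order 0.07), O6-C4 is 2.54 Å long (0.05).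

The next thing a sceptic wants is the summit itself, with the same two gaps and the same two bond orders to read there. On the computed path, 32% into that stretch the energy stands at 19.3 kcal/mol; C2-C5 is 2.14 Å long (bond order 0.33), O6-C4 is 2.30 Å long (0.22).

Is that top really the saddle point, and where does it lie? In the optimised path the transition state comes at 32% of the stretch of the path in which the bonds change. The reacting atoms form a ring of five atoms there.

How high is the climb, then, and does the figure depend on the method used for the energy? The geometry's own method yields a barrier of 19.3 kcal/mol in electronic energy above the complex of the two partners at B3LYP-D3(BJ)/def2-SVP in the gas phase. An energy taken on the same geometries with the second method comes out as a barrier of 20.2 kcal/mol in electronic energy above the complex of the two partners at ωB97M-V/def2-TZVP//B3LYP-D3(BJ)/def2-SVP in the gas phase.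

One question is left, the sequence of the two new bonds, and it needs the whole path and not a single point of it. Followed from end to end, along the path C2-C5 changes before O6-C4.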